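The bonds to be made and broken are read from the two sides of the drawn reaction `[CH:9]#[N+:4][S-:5].CCO[CH:8]=[C:7](C)C>>CCO[C@@H:8]1[S:5][N:4]=[CH:9][C:7]1(C)C`. The step drawn here, read from left to right, is a 1,3-dipolar cycloaddition of a nitrile sulfide to an alkene. On the left, `[CH:9]#[N+:4][S-:5]` is a chain of three heavy atoms: C9 carries one hydrogen and a triple bond to N4, N4 bears the formal positive charge, and S5 at the other end bears the formal negative charge. Its partner `CCO[CH:8]=[C:7](C)C` is an alkene with a double bond between C7 and C8. C8 carries one hydrogen and an ethoxy group attached through oxygen, and C7 carries two methyl groups. On the right, `CCO[C@@H:8]1[S:5][N:4]=[CH:9][C:7]1(C)C` is a five-membered ring of S5, N4, C9, C7 and C8, with no formal charges. Two bonds form: C9-C7 joins the carbon end of the chain to the alkene carbon with the two methyl groups, and S5-C8 joins the sulfur end to the alkene carbon with the ethoxy group. No link between atoms is lost outright: C9-N4 drops from a triple to a double bond, and C7-C8 drops to a single bond. C8 is a stereocentre in the product, drawn with one configuration. C7 is now bonded to four carbons. Electronic energies in the gas phase are used throughout; only the level of the energy changes: the geometries are those of B3LYP-D3(BJ)/def2-SVP; each reaction energy is taken between the separate, relaxed molecules of the two sides. The reaction energy of this step is -47.4 kcal/mol at M06-2X/def2-TZVP, -52.9 kcal/mol at ωB97M-V/def2-TZVP: the reaction energy shifts by -5.5 kcal/mol. Within the class, over 792 counted steps, the median shift is -6.0 kcal/mol and eight of ten fall between -6.6 kcal/mol and -5.3 kcal/mol; this step is among those counted and lies inside that span. On a further step of the class, take 6.0 kcal/mol off its reaction energy at M06-2X/def2-TZVP to estimate the one at ωB97M-V/def2-TZVP; the margin is 0.7 kcal/mol, as far as that span reaches from the median; it is the shift's spread that the margin measures: how near either level comes to the true value is another matter. For this step the rule yields -47.4 kcal/mol less 6.0 kcal/mol, that is -53.4 kcal/mol, against -52.9 kcal/mol at ωB97M-V/def2-TZVP, a gap of 0.5 kcal/mol, inside the margin.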